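`O=Cc1ccc(-[c:8]2[n:7][s:1][c:5](=O)[o:4]2)s1`

Take the five-membered ring first. C8 carries a thiophene ring, and that thiophene bears a formyl group. C8 also sits between N7 and O4, N7 is bonded to S1, and C5, the carbonyl carbon, links S1 to O4. Which atoms does the step touch? Here it is as drawn: `O=Cc1ccc(-[c:8]2[n:7][s:1][c:5](=O)[o:4]2)s1>>O=Cc1ccc([C:8]#[N+:7][S-:1])s1.O=[C:5]=[O:4]`. As drawn, from left to right, this step is a loss of carbon dioxide from a 1,3,4-oxathiazol-2-one to a nitrile sulfide. What has to happen? Two bonds must break, C8-O4 and S1-C5. On the right-hand side, C8-N7 is drawn as a triple bond and C5-O4 as a double bond in carbon dioxide.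

What should all that cost? The forecaster reasoned that two bonds would break at once. It thought that the new pi bonds would repay that cost only in part. And what should the products be worth? The forecaster judged carbon dioxide to be extremely stable. It judged the nitrile sulfide to be a high-energy, weakly bound dipole. It expected an uphill step in electronic energy.

You have two questions now: how high is the saddle point, and where do the products lie? From here on, unless something else is named, an energy here is an electronic energy at ωB97M-V/def2-TZVP on geometries from B3LYP-D3(BJ)/def2-SVP in the gas phase, and a barrier is counted from the reactant at its lowest located minimum. Start with the saddle point. The calculation finds a barrier in electronic energy above the reactant at its lowest located minimum at ωB97M-V/def2-TZVP//B3LYP-D3(BJ)/def2-SVP in the gas phase that comes to 43.3 kcal/mol. The blind forecast of 32.0 kcal/mol for the barrier in electronic energy above the reactant at its lowest located minimum at ωB97M-V/def2-TZVP//B3LYP-D3(BJ)/def2-SVP in the gas phase lies 11.3 kcal/mol under the calculated value.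

You can now walk through the other kinds of energy for this same saddle point. Next on the ladder comes a barrier in electronic energy with zero-point energy above the reactant at its lowest located minimum at ωB97M-V/def2-TZVP//B3LYP-D3(BJ)/def2-SVP in the gas phase that comes to 41.2 kcal/mol. Enthalpy brings you to a barrier in enthalpy above the reactant at its lowest located minimum at ωB97M-V/def2-TZVP//B3LYP-D3(BJ)/def2-SVP in the gas phase that comes to 41.7 kcal/mol. And free energy? The harmonic treatment gives a barrier in free energy (harmonic, 1 atm) above the reactant at its lowest located minimum at ωB97M-V/def2-TZVP//B3LYP-D3(BJ)/def2-SVP in the gas phase that comes to 40.1 kcal/mol. Low modes after Grimme give a barrier in free energy (low modes after Grimme, 1 atm) above the reactant at its lowest located minimum at ωB97M-V/def2-TZVP//B3LYP-D3(BJ)/def2-SVP in the gas phase that comes to 40.4 kcal/mol.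

What is left on the ladder? The standard state is the reference at which a free energy is counted: for a dissolved species it is a fixed molarity, where a gas is referred to a fixed pressure. Change to that molar reference and you see a barrier in free energy (harmonic, 1 M) above the reactant at its lowest located minimum at ωB97M-V/def2-TZVP//B3LYP-D3(BJ)/def2-SVP in the gas phase that comes to 40.1 kcal/mol. For the low modes after Grimme you see a barrier in free energy (low modes after Grimme, 1 M) above the reactant at its lowest located minimum at ωB97M-V/def2-TZVP//B3LYP-D3(BJ)/def2-SVP in the gas phase that comes to 40.4 kcal/mol.

Where does the step lead? You find a reaction energy of 7.4 kcal/mol in electronic energy between the minima at the two ends of the path at B3LYP-D3(BJ)/def2-SVP in the gas phase. Next stands a reaction energy of 18.2 kcal/mol in electronic energy between the minima at the two ends of the path at ωB97M-V/def2-TZVP//B3LYP-D3(BJ)/def2-SVP in the gas phase. Last comes a reaction energy of 22.5 kcal/mol in electronic energy between the separate, relaxed molecules of the two sides at ωB97M-V/def2-TZVP//B3LYP-D3(BJ)/def2-SVP in the gas phase. The blind forecast of 12.0 kcal/mol for the reaction energy in electronic energy between the separate, relaxed molecules of the two sides at ωB97M-V/def2-TZVP//B3LYP-D3(BJ)/def2-SVP in the gas phase lies 10.5 kcal/mol under the calculated value.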